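Faced with `COC(=O)[CH:6]=[N+:1]=[N-:2].C[C:9]#[C:4]C1CCC1>>COC(=O)[C@@H:6]1[N:1]=[N:2][C:9](C)=[C:4]1C1CCC1`, the forecaster reasoned that the ester group on C6 should withdraw electron density, and so mistook C6 for the electrophilic end of the dipole, which in a diazo compound is the terminal nitrogen. The step drawn here, read from left to right, is a 1,3-dipolar cycloaddition of a diazo compound to an alkyne. Partner A is `COC(=O)[CH:6]=[N+:1]=[N-:2]`, which bears N1, N2 and C6, and partner B is `C[C:9]#[C:4]C1CCC1`, which bears C4 and C9.

What can be read off with no calculation at all? C6 carries a hydrogen and the ester group, C4 carries the cyclobutyl group, and C9 carries a methyl group. N1 sits between C6 and N2 in partner A. Two new bonds must form, C6-C4 and N2-C9, and in the drawn product they close a ring of five atoms: C6, N1, N2, C9 and C4. In that product C6-N1 drops to a single bond, and C4-C9, drawn triple in partner B, stands as a double bond.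

Which end of each partner should do the work? The forecaster judged the alkyl-substituted partner B to be the electron-richer partner. From its mistaken premise about C6, it reasoned that the main interaction would pair the alkyne pi orbital with an empty orbital concentrated on C6, though in fact the dipole's empty orbital probably lies mainly on the nitrogens. It argued that C6-C4 should therefore run ahead of N2-C9. It thought nitrogen would be the poorer nucleophile of the two ends of the dipole, and that this would reinforce the lag.

How long should these contacts be? The forecaster expected both to be still long at the transition state, with the nitrogen-carbon contact the longer of the two. It expected the transition state to lie early on the path. And how high should the pass be? The forecaster expected an unactivated internal alkyne to react sluggishly with this diazo compound. It reasoned that the loss of the alkyne's linearity would cost energy early.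

Each of these claims now waits for a number of its own. Does anything lie between the two ends of the path? The path has a single stage, and its saddle point carries a single imaginary frequency of 453i cm-1.

Which distances has the saddle point reached? For the carbon-carbon contact the optimised structure has C6-C4 measuring 2.27 Å at the transition state. The forecast of 2.25 Å for C6-C4 was 0.02 Å too short, which counts as a hit. The nitrogen-carbon contact needs the same check, and the computed geometry has N2-C9 measuring 2.21 Å. The forecast of 2.50 Å for N2-C9 was 0.29 Å too long.

Is a distance enough by itself? A bond length needs a yardstick, and the closed ring supplies one: it has C6-C4 measuring 1.51 Å at the product end of the path and N2-C9 measuring 1.44 Å. A second measure is wanted all the same. The bond orders are of Wiberg's kind, in the IAO basis and the charges are IAO charges, at B3LYP-D3(BJ)/def2-SVP. The bond order of C6-C4 at the transition state, 0.29, and that of N2-C9, 0.30, are about the same. Elsewhere in the ring the saddle point has a C6-N1 bond order of 1.24 at the transition state, a C4-C9 bond order of 2.44 and an N1-N2 bond order of 2.29. How far along are the forming bonds? C6-C4 stands at 30% of its change in bond order, and N2-C9 stands at 27% of its change in bond order. On average the two forming bonds stand at 29% of their change in bond order. The blind forecast that the transition state would be early holds: this is an early transition state.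

That leaves the cost. What follows is electronic energy at B3LYP-D3(BJ)/def2-TZVP on geometries from B3LYP-D3(BJ)/def2-SVP in the gas phase, with each barrier counted from the complex of the two partners, wherever nothing else is named. Each partner has to take on its transition-state shape, and that has a price. The electronic distortion energy of partner A at B3LYP-D3(BJ)/def2-SVP in the gas phase, 22.5 kcal/mol, is larger than that of partner B, 11.8 kcal/mol. The 22.5 kcal/mol of electronic energy to distort partner A, the 11.8 kcal/mol of electronic energy to distort partner B and the electronic interaction energy of -18.8 kcal/mol between them add up to the barrier of 15.5 kcal/mol in electronic energy above the separated molecules at B3LYP-D3(BJ)/def2-SVP in the gas phase. Beside it stands a 24.3 kcal/mol barrier at B3LYP-D3(BJ)/def2-SVP in the gas phase, in electronic energy, above the complex of the two partners. One caution: in a basis of this size each partner borrows the other's basis functions once the two are close, which lowers the complex and the transition state by a few kcal/mol against the separated molecules (basis-set superposition).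

Does a surrounding medium alter this? The barrier, counted from the separated molecules, rises by 1.7 kcal/mol on the way from the gas phase into the SMD (solvation model based on density) continuum model of toluene, at B3LYP-D3(BJ)/def2-SVP, in electronic energy. The barrier, counted from the separated molecules, rises by 2.3 kcal/mol on the way from the gas phase into the SMD (solvation model based on density) continuum model of acetonitrile, at B3LYP-D3(BJ)/def2-SVP, in electronic energy.

What lies at the far end of the path? The ring is reached with a reaction energy of -32.9 kcal/mol at B3LYP-D3(BJ)/def2-TZVP//B3LYP-D3(BJ)/def2-SVP in the gas phase, in electronic energy, between the minima at the two ends of the path.

How high is the climb from the complex of the two partners? The calculation gives a 24.9 kcal/mol barrier at B3LYP-D3(BJ)/def2-TZVP//B3LYP-D3(BJ)/def2-SVP in the gas phase, in electronic energy, above the complex of the two partners. The blind forecast of 20.0 kcal/mol for the barrier in electronic energy above the complex of the two partners at B3LYP-D3(BJ)/def2-TZVP//B3LYP-D3(BJ)/def2-SVP in the gas phase was 4.9 kcal/mol too low. With the geometries unchanged, a better level, ωB97M-V/def2-TZVP, gives this step a barrier of 26.2 kcal/mol above the complex of the two partners and a reaction energy of -41.6 kcal/mol.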